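`FC(F)(F)[C:5]([CH:6]=[CH2:1])=[CH2:8].Fc1cccc(C[CH:3]=[O:7])c1`

The trifluoromethyl group sits on C5, an internal diene carbon bonded to both C6 and the terminal C8. The other terminal carbon, C1, is bonded to C6. In the second molecule, the carbonyl carbon C3 is double-bonded to O7 and carries a methylene group attached to a fluorinated benzene ring. The step is drawn as `FC(F)(F)[C:5]([CH:6]=[CH2:1])=[CH2:8].Fc1cccc(C[CH:3]=[O:7])c1>>Fc1cccc(C[C@H:3]2[CH2:1][CH:6]=[C:5](C(F)(F)F)[CH2:8][O:7]2)c1`. As drawn, from left to right, this step is a hetero-Diels-Alder reaction of a diene with a heterodienophile. C1-C3 and C8-O7 form, C6-C5 rises to a double bond, and C1-C6, C5-C8 and C3-O7 each drop to a single bond. The product holds a six-membered ring that contains O7.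

The forecaster reasoned that the trifluoromethyl group drained electron density from the diene; it thought the carbonyl of this aldehyde only modestly electron-poor. The forecaster judged the pairing mismatched and expected no strong polarization to lower the barrier. It thought the strong carbonyl pi bond would make forming the oxygen-carbon bond costly. An aldehyde partner should therefore give a barrier above that of an all-carbon partner. For the overall energy, the forecaster reasoned that two pi bonds would be traded for two sigma bonds and a ring. It expected a clearly exothermic step that would fall short of what an all-carbon partner would give.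

For the numbers that follow, unless something else is named, an energy here is an electronic energy at ωB97M-V/def2-TZVP on geometries from B3LYP-D3(BJ)/def2-SVP in the gas phase and a barrier is counted from the separated molecules. This step's numbers are for its exo transition state, which lies above the endo one. The calculation gives a barrier of 23.1 kcal/mol at ωB97M-V/def2-TZVP//B3LYP-D3(BJ)/def2-SVP in the gas phase, in electronic energy, above the separated molecules. The blind forecast of 28.5 kcal/mol for the barrier in electronic energy above the separated molecules at ωB97M-V/def2-TZVP//B3LYP-D3(BJ)/def2-SVP in the gas phase came out 5.4 kcal/mol too high.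

The count can also start at the complex of the two partners, and the same saddle point then has a barrier of 28.5 kcal/mol at ωB97M-V/def2-TZVP//B3LYP-D3(BJ)/def2-SVP in the gas phase, in electronic energy, above the complex of the two partners.

Turning to the method applied to those structures, the barrier in electronic energy above the separated molecules in the gas phase, always with the saddle point and the minima on both sides as optimised at B3LYP-D3(BJ)/def2-SVP, comes to 17.1 kcal/mol at B3LYP-D3(BJ)/def2-SVP, 25.9 kcal/mol at B3LYP/6-31G(d), 16.5 kcal/mol at B3LYP-D3(BJ)/6-31G(d), 22.1 kcal/mol at M06-2X/6-311+G(d,p) and 23.1 kcal/mol at ωB97M-V/def2-TZVP. Three comparisons take these values one at a time. In the opening comparison, set against B3LYP-D3(BJ)/def2-SVP, B3LYP/6-31G(d)//B3LYP-D3(BJ)/def2-SVP raises the barrier, counted from the separated molecules, by 8.8 kcal/mol; both barriers are in electronic energy in the gas phase. In the next, set against B3LYP-D3(BJ)/def2-SVP, B3LYP-D3(BJ)/6-31G(d)//B3LYP-D3(BJ)/def2-SVP moves the barrier, counted from the separated molecules, by 0.6 kcal/mol: the two values count as about the same; both barriers are in electronic energy in the gas phase. In the remaining one, set against B3LYP-D3(BJ)/def2-SVP, M06-2X/6-311+G(d,p)//B3LYP-D3(BJ)/def2-SVP raises the barrier, counted from the separated molecules, by 5.0 kcal/mol; both barriers are in electronic energy in the gas phase.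

The path ends with a reaction energy of -25.5 kcal/mol at ωB97M-V/def2-TZVP//B3LYP-D3(BJ)/def2-SVP in the gas phase, in electronic energy, between the minima at the two ends of the path. The calculation also finds a reaction energy of -22.4 kcal/mol at B3LYP-D3(BJ)/def2-SVP in the gas phase, in electronic energy, between the minima at the two ends of the path. The two sides show a reaction energy of -30.9 kcal/mol at ωB97M-V/def2-TZVP//B3LYP-D3(BJ)/def2-SVP in the gas phase, in electronic energy, between the separate, relaxed molecules of the two sides. The blind forecast of -17.0 kcal/mol for the reaction energy in electronic energy between the separate, relaxed molecules of the two sides at ωB97M-V/def2-TZVP//B3LYP-D3(BJ)/def2-SVP in the gas phase came out 13.9 kcal/mol too high.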